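`[Pd:2](<-[C:3]1N(c2c(cc(cc2C)C)C)CCN1c1c(C)cc(cc1C)C)([Br:6])[C@H:5](C(=O)OC)[CH2:4]c1ccccc1/C=C/C(/C=C/c1ccc(cc1)N(C)C)=O>>[PdH:2]<-1(<-[CH:5](=[CH:4]1c1c(/C=C/C(=O)/C=C/c2ccc(cc2)N(C)C)cccc1)C(OC)=O)(<-[C:3]1N(c2c(C)cc(cc2C)C)CCN1c1c(cc(C)cc1C)C)[Br:6]`

You asked where H4 goes, and the drawing holds the answer. Begin at the dimethylamino group and walk inward: a benzene ring, an alkene, a ketone, another alkene, and then a benzene ring that also carries C4. C4 holds H4 and is bonded to C5, which bears a methyl ester, and C5 is bonded to Pd2. Besides C5, the metal holds C3 and Br6. The ligands of Pd2 at the start include a dimesityl imidazolidinylidene carbene and bromide. Both geometries and energies were computed with OrbMol v2, which is a neural network potential.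

Now read the other side of the drawing, where C5 and C4 share a double bond and the ester and the long aryl chain stay in place. What happens here is the loss of a beta hydrogen from a palladium alkyl to the metal. As drawn, Pd2-H4 forms, and C4-H4 breaks; C4 joins Pd2 as part of the bound alkene.

The drawing leaves some matters open. What holds the metal to this chain at the start, beyond C5? Though it is not drawn, at the start H4 and C4 are already held by Pd2, an agostic contact. Which way do the groups on the new alkene point? The bound alkene ends with its two groups on opposite sides of the double bond. Where do the ligands stand around the metal? At the start C5 stands across Pd2 from C3, at the end the former H4 from Br6; forms with the ligands rearranged were not examined.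

Follow the moving hydrogen first. C4-H4 is 1.24 Å in the first minimum and 1.66 Å in the transition state. Pd2-H4 is 1.56 Å at the transition state and 1.54 Å in the second minimum. At the saddle point the angle C4-H4-Pd2 is 87°, in the second minimum 65°.

Now watch the carbon pair on the metal. Pd2-C4 passes from 2.26 Å in the first minimum to 2.22 Å at the saddle point. Pd2-C5 is 2.13 Å at the saddle point, against 2.05 Å in the first minimum and 2.25 Å in the second minimum. At the saddle point C5-C4 stands at 1.41 Å; it is 1.48 Å in the first minimum and 1.37 Å in the second minimum.

The carbene and the bromide finish the picture. Pd2-C3 is 2.02 Å at the saddle point, against 2.05 Å in the first minimum and 1.99 Å in the second minimum. Pd2-Br6 runs from 2.44 Å in the first minimum to 2.49 Å at the transition state and to 2.55 Å in the second minimum.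

Now for the energies, and first their footing. OrbMol v2 imitates ωB97M-V/def2-TZVPD; a small network trained at that level on similar steps corrected its electronic energies. Electronic energies include no zero-point energy, while a hydrogen moves in this step. Barriers count from the starting form, in gas-phase electronic energy. Going forward, the step faces a 1.5 kcal/mol barrier. The barrier rests on a single starting conformer. Counted from the start, the final form is 4.0 kcal/mol lower. In one direction, forward or back, the barrier lies near the method's error.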